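For the step `[H]/[N:8]=[CH:6]\C.C=[C:5](C)[CH:4](N)[NH2:7]>>[H]/[N:7]=[CH:4]\N.C=[C:5](C)[CH:6](C)[NH2:8]`, the question is which bonds change, how high the barrier is and what the transition state looks like.

On seeing the structures, the forecaster thought of a group transfer between two molecules, one that pairs a hydrogen shift with a carbon shift. Partner A is `C=[C:5](C)[CH:4](N)[NH2:7]`, which bears H7, C4, C5 and N7, and partner B is `[H]/[N:8]=[CH:6]\C`, which bears C6 and N8. In partner A, C4 carries an amino group and N7, and it is bonded to C5, which bears a methyl group and a terminal methylene. N7 holds H7. In partner B, C6 carries a methyl group and is doubly bonded to N8. As drawn, C5-C6 forms and H7-N8 forms, while C4-C5 breaks and N7-H7 breaks; C4-N7 rises to a double bond and C6-N8 drops to a single bond. The atoms C4, C5, C6, N8, H7 and N7 make up a ring of six atoms.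

The forecaster reasoned that trading one carbon-carbon bond for another would be a heavily reorganised event. It guessed its barrier from that cost. The forecaster thought that bond breaking and bond making at carbon would cost alike. It assumed that the products would be about as stable as the reactants. The saddle point should then lie near the middle of the path, with C4-C5 stretched and H7 roughly shared between N7 and N8. The forecaster concluded that the transition state would be central.

The calculation now takes over. Energies are given in electronic energy at ωB97M-V/def2-TZVP//B3LYP-D3(BJ)/def2-SVP in the gas phase, unless something else is named, and a barrier is counted from the separated molecules. The step as a whole comes with a reaction energy of -8.0 kcal/mol in electronic energy between the separate, relaxed molecules of the two sides at ωB97M-V/def2-TZVP//B3LYP-D3(BJ)/def2-SVP in the gas phase. At this level, the separate products are more stable relative to the reactants than the forecaster assumed. Now to the cost of the saddle point. Split into distortion and interaction, the 72.9 kcal/mol of electronic energy to distort partner A, the 9.0 kcal/mol of electronic energy to distort partner B and the electronic interaction energy of -30.9 kcal/mol between them add up to the barrier of 51.0 kcal/mol in electronic energy above the separated molecules at B3LYP-D3(BJ)/def2-SVP in the gas phase. How high is the barrier at each method? Keeping the structures of the saddle point and of the minima on both sides as B3LYP-D3(BJ)/def2-SVP gave them, the barrier in electronic energy above the separated molecules in the gas phase is 51.0 kcal/mol at B3LYP-D3(BJ)/def2-SVP, 62.0 kcal/mol at M06-2X/def2-TZVP and 63.3 kcal/mol at ωB97M-V/def2-TZVP. The blind forecast of 45.0 kcal/mol for the barrier in electronic energy above the separated molecules at ωB97M-V/def2-TZVP//B3LYP-D3(BJ)/def2-SVP in the gas phase was 18.3 kcal/mol too low.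

Next come the geometries, beginning with the breaking carbon-carbon bond, which has C4-C5 measuring 1.54 Å at the reactant end of the path and C4-C5 measuring 2.37 Å at the transition state. The forecast of 2.10 Å for C4-C5 was 0.27 Å too short. On the receiving nitrogen, the path has H7-N8 measuring 1.52 Å and H7-N8 measuring 1.02 Å at the product end of the path. The blind forecast of 1.30 Å for H7-N8 at the transition state was 0.22 Å too short. The two remaining bonds complete the ring. The new carbon-carbon bond has C5-C6 measuring 2.24 Å and C5-C6 measuring 1.53 Å at the product end of the path, and the nitrogen-hydrogen bond at the donor nitrogen has N7-H7 measuring 1.02 Å at the reactant end of the path and N7-H7 measuring 1.11 Å at the transition state.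

What of the electrons? Looking at the frontier orbitals of the two partners, the gap from the HOMO of partner B to the LUMO of partner A at B3LYP-D3(BJ)/def2-SVP, 7.4 eV, is larger than the gap from the HOMO of partner A to the LUMO of partner B at B3LYP-D3(BJ)/def2-SVP, 6.3 eV. Charges are IAO charges and bond orders are Wiberg bond orders in the IAO basis, at B3LYP-D3(BJ)/def2-SVP. Across the pair at the saddle point, partner A has given up 0.12 e of charge at the transition state, and partner B has taken up 0.12 e of charge at the transition state.

How far has each bond come? C4-C5 stands at 75% of its change in bond order at the transition state, while C5-C6 stands at 36% of its change in bond order. On the hydrogen's side, N7-H7 stands at 30% of its change in bond order, and H7-N8 stands at 27% of its change in bond order. Along the path N7-H7 and H7-N8 change together, and along the path C4-C5 changes before C5-C6. The path runs in one stage. On average the four forming and breaking bonds stand at 42% of their change in bond order at the transition state. The blind forecast that the transition state would be central holds: the saddle point is central.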